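Here is the reaction on the board: `CC(C)[CH:4]=[C:3]=O.CC(C)[CH:2]=[C:7]=O>>CC(C)[C@@H:4]1[C:3](=O)[C@@H:2](C(C)C)[C:7]1=O`. As drawn, from left to right, this step is a [2+2] cycloaddition of two ketenes to a cyclobutane-1,3-dione. Which bonds have to be made? Two: C4-C7 and C3-C2, each joining an atom of one molecule to an atom of the other. Which have to be broken? None outright, yet two double bonds give way: C4-C3 drops to a single bond, and C2-C7 drops to a single bond. Now, what do you start from? The two reactants are one compound, a ketene written twice with different labels. In `CC(C)[CH:4]=[C:3]=O`, C4 bears a hydrogen and an isopropyl group and is double-bonded to C3, and C3 carries a double-bonded oxygen. In `CC(C)[CH:2]=[C:7]=O`, C2 bears a hydrogen and an isopropyl group and is double-bonded to C7, and C7 carries a double-bonded oxygen. Each new bond links the isopropyl-bearing carbon of one ketene to the central carbon of the other. What is new in the product? A four-membered carbon ring runs C4, C3, C2, C7, with C3 and C7 now ketone carbons across the ring from each other, and C4 and C2 now each bound to two ring carbons beside their hydrogen and isopropyl group. On geometries from B3LYP-D3(BJ)/def2-SVP throughout: electronic energies in the gas phase, with barriers from the separated molecules. -1.4 kcal/mol: by so much this step's barrier moves from M06-2X/def2-TZVP, 18.1 kcal/mol, to ωB97M-V/def2-TZVP, 16.7 kcal/mol. Eight of ten of the 50 steps of its class computed alike show a move between -1.4 kcal/mol and +0.1 kcal/mol, with a median of -0.5 kcal/mol: this step lies at the lower edge of that span. The class's median move is small, -0.5 kcal/mol, so it is the allowance that counts; the barrier at ωB97M-V/def2-TZVP of a next step computed alike is estimated by its barrier at M06-2X/def2-TZVP with the class's median added, give or take 0.9 kcal/mol: eight of ten or more of the counted steps lay inside. Left as it stands, this step's 18.1 kcal/mol at M06-2X/def2-TZVP lies 1.4 kcal/mol from its barrier at ωB97M-V/def2-TZVP; with the median added the sum reads 17.6 kcal/mol and misses by 0.9 kcal/mol: within the allowance. The 50 steps counted include this step.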